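Here is today's case, and I want you to read it slowly: `F[C@@H:4]([CH:7]=[CH2:2])[CH2:3][C:5](c1ccccc1)=[CH2:8]>>F/[CH:4]=[CH:7]\[CH2:2][CH2:8][C:5](c1ccccc1)=[CH2:3]`. What sits on the reacting atoms? C4 carries the fluorine and a hydrogen, and it is bonded to C7, which has a double bond to the methylene end C2. C3 is a methylene group that joins C4 to C5. C5 carries the phenyl ring and has a double bond to a second methylene end, C8. Which bonds must change? C2-C8 forms and C4-C3 breaks. C7-C4 rises to a double bond, C3-C5 rises to a double bond, C2-C7 drops to a single bond and C5-C8 drops to a single bond. The fluorine stays on C4, and the phenyl ring stays on C5. As drawn, from left to right, this step is a Cope rearrangement.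

The saddle point and the minima on both sides were optimised at B3LYP-D3(BJ)/def2-SVP in the gas phase, and at the saddle point the reacting atoms form a ring of six atoms, a chair. Every other level you meet today is a single point on those geometries. What is open, then? How high is the barrier at each level, and how far does each value lie from the one at the geometry's own level? You need one convention before any energy: unless something else is named, an energy here is an electronic energy at B3LYP-D3(BJ)/def2-SVP in the gas phase and a barrier is counted from the reactant at its lowest located minimum.

Where do we start? The calculation has a barrier that comes to 31.4 kcal/mol in electronic energy above the reactant at its lowest located minimum at B3LYP-D3(BJ)/def2-SVP in the gas phase. What does the next level say? You find a barrier that comes to 32.2 kcal/mol in electronic energy above the reactant at its lowest located minimum at B3LYP/6-31G(d)//B3LYP-D3(BJ)/def2-SVP in the gas phase. And the one after that? Here you meet a barrier that comes to 33.9 kcal/mol in electronic energy above the reactant at its lowest located minimum at B3LYP-D3(BJ)/def2-TZVP//B3LYP-D3(BJ)/def2-SVP in the gas phase. Now take a new name: it returns a barrier that comes to 35.3 kcal/mol in electronic energy above the reactant at its lowest located minimum at ωB97X-D/def2-SVP//B3LYP-D3(BJ)/def2-SVP in the gas phase. Keep that name and change the basis set, and you have a barrier that comes to 37.4 kcal/mol in electronic energy above the reactant at its lowest located minimum at ωB97X-D/def2-TZVP//B3LYP-D3(BJ)/def2-SVP in the gas phase. The last name on our list brings a barrier that comes to 38.4 kcal/mol in electronic energy above the reactant at its lowest located minimum at ωB97M-V/def2-TZVP//B3LYP-D3(BJ)/def2-SVP in the gas phase.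

Now turn to the two ends of the path. How do reactant and product stand against each other? Our starting point is a reaction energy of -0.3 kcal/mol in electronic energy between the reactant and the product, each at its lowest located minimum at B3LYP-D3(BJ)/def2-SVP in the gas phase. In the same order, you then have a reaction energy of 0.6 kcal/mol in electronic energy between the reactant and the product, each at its lowest located minimum at B3LYP/6-31G(d)//B3LYP-D3(BJ)/def2-SVP in the gas phase and a reaction energy of 0.7 kcal/mol in electronic energy between the reactant and the product, each at its lowest located minimum at B3LYP-D3(BJ)/def2-TZVP//B3LYP-D3(BJ)/def2-SVP in the gas phase. The next pair consists of a reaction energy of -0.4 kcal/mol in electronic energy between the reactant and the product, each at its lowest located minimum at ωB97X-D/def2-SVP//B3LYP-D3(BJ)/def2-SVP in the gas phase and a reaction energy of 0.3 kcal/mol in electronic energy between the reactant and the product, each at its lowest located minimum at ωB97X-D/def2-TZVP//B3LYP-D3(BJ)/def2-SVP in the gas phase. The list closes with a reaction energy of 0.9 kcal/mol in electronic energy between the reactant and the product, each at its lowest located minimum at ωB97M-V/def2-TZVP//B3LYP-D3(BJ)/def2-SVP in the gas phase.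

Back to the barrier, then: what separates each level from the geometry's own? Go through them in the same order. To begin, with B3LYP-D3(BJ)/def2-SVP as the reference, B3LYP/6-31G(d)//B3LYP-D3(BJ)/def2-SVP moves the barrier, counted from the reactant at its lowest located minimum, by no more than 0.8 kcal/mol, in electronic energy in the gas phase: the two values count as about the same. Next, with B3LYP-D3(BJ)/def2-SVP as the reference, B3LYP-D3(BJ)/def2-TZVP//B3LYP-D3(BJ)/def2-SVP gives a barrier, counted from the reactant at its lowest located minimum, that is 2.5 kcal/mol higher, in electronic energy in the gas phase. Then comes the new name, and with B3LYP-D3(BJ)/def2-SVP as the reference, ωB97X-D/def2-SVP//B3LYP-D3(BJ)/def2-SVP gives a barrier, counted from the reactant at its lowest located minimum, that is 3.9 kcal/mol higher, in electronic energy in the gas phase. With its other basis set, with B3LYP-D3(BJ)/def2-SVP as the reference, ωB97X-D/def2-TZVP//B3LYP-D3(BJ)/def2-SVP gives a barrier, counted from the reactant at its lowest located minimum, that is 6.0 kcal/mol higher, in electronic energy in the gas phase. Finally, with B3LYP-D3(BJ)/def2-SVP as the reference, ωB97M-V/def2-TZVP//B3LYP-D3(BJ)/def2-SVP gives a barrier, counted from the reactant at its lowest located minimum, that is 7.0 kcal/mol higher, in electronic energy in the gas phase.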